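Two molecules meet here, `Cl/[CH:6]=[CH:4]/[CH:9]=[CH2:1]` and `CC/[CH:8]=[CH:2]/C=O`. In the first, chlorine sits on C6, at one end of the chain of C6, C4, C9 and C1, and C1 at the other end is a plain methylene end. In the second, the two carbons of the double bond carry one group each: the ethyl group sits on C8 and the aldehyde group on C2.

Which bonds can form? Two pairings exist. The ortho pairing makes C1-C8 and C6-C2, and the meta pairing makes C1-C2 and C6-C8. On every path the reacting atoms form a ring of six atoms, C9-C4 rises to a double bond, and C1-C9, C4-C6 and C8-C2 each drop to a single bond. Each pairing then goes by two names, endo and exo, which makes four paths from the same two molecules. The endo ortho path runs `Cl/[CH:6]=[CH:4]/[CH:9]=[CH2:1].CC/[CH:8]=[CH:2]/C=O>>CC[C@H:8]1[CH2:1][CH:9]=[CH:4][C@H:6](Cl)[C@@H:2]1C=O`, and the exo meta path runs `Cl/[CH:6]=[CH:4]/[CH:9]=[CH2:1].CC/[CH:8]=[CH:2]/C=O>>CC[C@H:8]1[C@@H:6](Cl)[CH:4]=[CH:9][CH2:1][C@@H:2]1C=O`. The exo ortho path ends in `CC[C@@H]1CC=C[C@H](Cl)[C@H]1C=O`, and the endo meta path ends in `CC[C@H]1[C@H](Cl)C=CC[C@@H]1C=O`.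

What would the structures alone lead one to expect? The forecaster reasoned that the lone pair on the chlorine would make C1 the more nucleophilic end of its chain. It reasoned that the aldehyde would make C8 the electrophilic end of its double bond. The matched pairing would then be C1 with C8 and C6 with C2, the ortho set. The forecaster argued that the meta set would lose this matching and would put chlorine and ethyl on the two carbons of one forming bond, and that the meta paths should lie above the ortho paths by a clear margin. The aldehyde was thought to gain from overlap with C4 and C9 on the endo paths. The forecaster expected that the exo paths would lose this overlap and that they would lie somewhat above their endo partners, by less than the gap between ortho and meta. The forecaster expected that the barriers would rise from the endo ortho path through the exo ortho path and the endo meta path to the exo meta path.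

Unless something else is named, an energy here is an electronic energy at ωB97M-V/def2-TZVP on geometries from B3LYP-D3(BJ)/def2-SVP in the gas phase, and a barrier is counted from the separated molecules. The blind forecast that the barriers would rise in the order the endo ortho path, the exo ortho path, the endo meta path and the exo meta path stays open: the calculation does not settle it: in rising order of the barrier in electronic energy above the separated molecules at ωB97M-V/def2-TZVP//B3LYP-D3(BJ)/def2-SVP in the gas phase: the endo ortho path, 18.4 kcal/mol, and the exo ortho path, 18.8 kcal/mol, and the exo meta path, 18.9 kcal/mol, and the endo meta path, 19.3 kcal/mol, about the same.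

How do the two ortho paths compare? The barrier in electronic energy above the separated molecules at ωB97M-V/def2-TZVP//B3LYP-D3(BJ)/def2-SVP in the gas phase of the endo ortho path and that of the exo ortho path lie 0.4 kcal/mol apart, which counts as about the same. Of this pair, the endo ortho path and the exo ortho path lie too close to name a winner. The whole series has a range of 0.9 kcal/mol between the lowest and the highest value of the barrier in electronic energy above the separated molecules at ωB97M-V/def2-TZVP//B3LYP-D3(BJ)/def2-SVP in the gas phase in the series.

What kind of transition state do the four paths pass through? Bond orders are Wiberg bond orders in the IAO basis, at B3LYP-D3(BJ)/def2-SVP. The transition state is early in all four paths.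

How far have C1-C8 and C6-C2 come on the endo ortho path? The optimised structure has lengths of 2.04 Å for C1-C8 and 2.52 Å for C6-C2 at the transition state of the endo ortho path. C1-C8 has covered 48% of the way to its product bond order, and C6-C2 has covered 22% of the way to its product bond order. C1-C8 is further along than C6-C2 at the transition state of the endo ortho path.

And the exo meta path, with C1-C2 and C6-C8 as its new bonds? C1-C2 at the transition state of the exo meta path, 2.39 Å, is longer than C6-C8, 2.10 Å. C1-C2 has covered 30% of the way to its product bond order at the transition state of the exo meta path, and C6-C8 has covered 43% of the way to its product bond order.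

The exo ortho path makes the ortho bonds once more. The saddle point shows lengths of 2.04 Å for C1-C8 and 2.50 Å for C6-C2 at the transition state of the exo ortho path. C1-C8 has covered 47% of the way to its product bond order, and C6-C2 has covered 25% of the way to its product bond order. At the transition state of the exo ortho path, C1-C8 is further along than C6-C2.

That leaves the endo meta path. C1-C2 at the transition state of the endo meta path, 2.36 Å, is longer than C6-C8, 2.14 Å. C1-C2 has covered 30% of the way to its product bond order at the transition state of the endo meta path, and C6-C8 has covered 42% of the way to its product bond order.

What remains is the energy of the four products. The endo ortho product comes in with a reaction energy on the endo ortho path of -41.5 kcal/mol in electronic energy between the separate, relaxed molecules of the two sides at ωB97M-V/def2-TZVP//B3LYP-D3(BJ)/def2-SVP in the gas phase. Next comes a reaction energy on the exo meta path of -42.8 kcal/mol in electronic energy between the separate, relaxed molecules of the two sides at ωB97M-V/def2-TZVP//B3LYP-D3(BJ)/def2-SVP in the gas phase. Then comes a reaction energy on the exo ortho path of -42.4 kcal/mol in electronic energy between the separate, relaxed molecules of the two sides at ωB97M-V/def2-TZVP//B3LYP-D3(BJ)/def2-SVP in the gas phase. The fourth member has a reaction energy on the endo meta path of -43.1 kcal/mol in electronic energy between the separate, relaxed molecules of the two sides at ωB97M-V/def2-TZVP//B3LYP-D3(BJ)/def2-SVP in the gas phase.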